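`Clc1ccccc1-c1cc[c:8]([N:6]=[N+:5]=[N-:7])[n:2]c1`

I start with the bonds. N2-N7 has to be made, and it is the one new bond in this step. No bond has to break.

Here is the step as drawn: `Clc1ccccc1-c1cc[c:8]([N:6]=[N+:5]=[N-:7])[n:2]c1>>Clc1ccccc1-c1cc[c:8]2[n:6][n:5][n:7][n:2]2c1`. As drawn, from left to right, this step is an azide-tetrazole ring closure.

Now I read the atoms. C8 belongs to the six-membered ring and carries the azide group. N6 is the azide nitrogen bonded to C8. N5 is the central azide nitrogen, with a formal plus charge. N7 is the terminal azide nitrogen, with a formal minus charge. N2 is the ring nitrogen, bonded directly to C8. So C8 holds N6 on one side and N2 on the other. The chain runs from C8 through N6 and N5 to N7, and N7 has to reach N2. The chlorophenyl group sits on a different ring carbon, and none of its bonds is on my list. The drawn product has a five-membered ring with four nitrogens and one carbon. Those nitrogens are N2, N5, N6 and N7, and the carbon is C8.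

Two more bonds belong on my list, and for them I need a measure. Bond orders are Wiberg bond orders in the IAO basis and charges are IAO charges. By that measure C8-N6 goes up in order and N5-N7 goes down. Neither of the two forms or breaks.

Now I need an energy scale. Energies are given in electronic energy at B3LYP-D3(BJ)/def2-SVP in the gas phase, unless something else is named, and a barrier is counted from the minimum at the reactant end of the path.

I follow the path from the reactant end, and N2-N7 is the bond I watch. 24% into the stretch of the path in which the bonds change, the electronic energy at B3LYP-D3(BJ)/def2-SVP in the gas phase stands at 18.7 kcal/mol above the minimum at the reactant end of the path; N2-N7 is 2.22 Å long (bond order 0.22).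

Where does the transition state lie? The transition state lies at 48% of the stretch of the path in which the bonds change.

How high does it stand? The calculation puts it at a barrier of 20.6 kcal/mol in electronic energy above the minimum at the reactant end of the path at B3LYP-D3(BJ)/def2-SVP in the gas phase. Beside it stands a barrier of 20.1 kcal/mol in electronic energy above the minimum at the reactant end of the path at ωB97M-V/def2-TZVP//B3LYP-D3(BJ)/def2-SVP in the gas phase.

How far have the bond changes come at that saddle point? Judged by how far the bond changes have come, the transition state is early.

How many stages does the path have? The path has a single stage.

I look at N2-N7 once more. 99% into the stretch of the path in which the bonds change, the electronic energy at B3LYP-D3(BJ)/def2-SVP in the gas phase stands at 5.8 kcal/mol above the minimum at the reactant end of the path; N2-N7 is 1.42 Å long (bond order 1.11).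

The point at 99% of that stretch is not the path's end: its energy stands 4.2 kcal/mol above the minimum at the product end of the path. The step carries a 1.6 kcal/mol reaction energy in electronic energy between the minima at the two ends of the path at B3LYP-D3(BJ)/def2-SVP in the gas phase. On the same geometries the more reliable ωB97M-V/def2-TZVP gives this step a reaction energy of -4.3 kcal/mol. In electronic energy the step is therefore downhill, not uphill.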